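Made and broken in `C=[C:6](C)[N:8](N)[C:7](O)=[O:1]>>C=[C:6](C)[O:1]/[C:7](O)=[N:8]/N`: C6-O1 forms, N8-C6 breaks. This step is classed by the bonds that change in it: a carbon-oxygen bond forms, a carbon-nitrogen bond breaks, a carbon-nitrogen single bond becomes a double bond and a carbon-oxygen double bond becomes a single bond; the other members are steps that start from one molecule, taken from two public data sets and computed anew, that share this pattern. The class takes in which changing bonds share an atom and leaves out all else in a structure; in size the members go up to 10 non-hydrogen atoms. The reactant is one open-chain molecule with no formal charge, a carbamic acid whose nitrogen carries two further groups. N8 is bonded to three neighbours and bears no hydrogen: an amino group, the carbonyl carbon C7 and the alkene carbon C6. C6 is the inner carbon of an isopropenyl group, so it bears a methyl group and a double bond to a methylene end, and it has no hydrogen either. C7 bears a hydroxyl group and is doubly bonded to the carbonyl oxygen O1. The four reacting atoms are linked in a chain, C6 to N8 to C7 to O1, and the new bond joins the two ends of that chain. At the saddle point those atoms form a ring of four atoms. C7-O1 drops to a single bond and N8-C7 rises to a double bond. New in the product: O1 bridges C6 and C7, and N8 bears the amino group and its double bond to C7. No ring stands in either drawn molecule. Geometries from B3LYP-D3(BJ)/def2-SVP; on them electronic energies in the gas phase, barriers from the minimum at the reactant end of the path. From B3LYP/def2-SVP to B3LYP-D3(BJ)/def2-SVP this step's barrier goes from 71.0 kcal/mol to 71.5 kcal/mol: by +0.5 kcal/mol. Eight of ten of the 122 steps of its class computed alike show a move between -0.5 kcal/mol and +1.0 kcal/mol, with a median of +0.3 kcal/mol: this step lies inside that span. A small median move, +0.3 kcal/mol: the allowance is what to mind; for a next step of this class computed alike, add the class's median to its barrier at B3LYP/def2-SVP and allow 0.8 kcal/mol either way for the barrier at B3LYP-D3(BJ)/def2-SVP: in the class itself that held for eight of ten or more of the steps. Taken as it is, this step's barrier at B3LYP/def2-SVP misses the one at B3LYP-D3(BJ)/def2-SVP by 0.5 kcal/mol; once the median is added the distance is 0.2 kcal/mol (the sum: 71.3 kcal/mol): within the allowance. This step is itself among the 122 steps counted.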